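The reactant end of the path holds two molecules, an imine and an alcohol, and the reaction as drawn is `[H]/[N:9]=[CH:4]/CC.C=[C:7](C)[CH2:6][OH:5]>>[O:5]=[CH2:6].C=[C:7](C)[CH:4](CC)[NH2:9]`. In the imine, C4 carries an ethyl group and a hydrogen and is double-bonded to N9, which bears one hydrogen. In the alcohol, O5 carries H5 and is bonded to the methylene carbon C6; C6 is joined to C7, which bears a methyl group and a double bond to a terminal methylene. That double bond is drawn on both sides of the reaction. Reading across the arrow, two bonds form, C7-C4 and H5-N9, and two break, C6-C7 and O5-H5. C6-O5 rises to a double bond and C4-N9 drops to a single bond. O5 and C6 thus leave as formaldehyde, while C4 ends up carrying the ethyl group, a hydrogen, N9 and C7, and N9 bears two hydrogens. The reacting atoms C4, N9, H5, O5, C6 and C7 form a ring of six atoms at the transition state.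

Three questions stand open. How high is the barrier? Where in the stretch of the path in which the bonds change does the transition state lie? And do the bonds change together or one after the other? Answering them takes the energy along the path and the lengths and bond orders of the changing bonds. Bond orders are Wiberg bond orders in the IAO basis and charges are IAO charges. The level is B3LYP-D3(BJ)/def2-SVP in the gas phase and the energies are given in electronic energy, unless something else is named; a barrier is counted from the complex of the two partners.

The transition state is the place to look at two atoms in transit: H5, passing from O5 to N9, and C7, passing from C6 to C4. The transition state lies at 45% of the stretch of the path in which the bonds change. At 45% of the stretch of the path in which the bonds change the electronic energy at B3LYP-D3(BJ)/def2-SVP in the gas phase is 55.4 kcal/mol above the complex of the two partners, with C7-C4 at 2.02 Å (bond order 0.48), H5-N9 at 1.08 Å (0.71), C6-C7 at 1.83 Å (0.61), O5-H5 at 1.51 Å (0.19). The climb to this point is a barrier in electronic energy above the complex of the two partners at B3LYP-D3(BJ)/def2-SVP in the gas phase that comes to 55.4 kcal/mol. Beside it stands a barrier in electronic energy above the complex of the two partners at ωB97M-V/def2-TZVP//B3LYP-D3(BJ)/def2-SVP in the gas phase that comes to 63.0 kcal/mol. How far have the bond changes come at this point? Judged by how far the bond changes have come, the transition state is late.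

The next thing to look at is the sequence, with the passage of H5 from O5 to N9 on one side and the breaking of C6-C7 on the other. Along the path C6-C7 lags behind H5-N9. The positions along the path come next. H5-N9 is half changed at 31% of the stretch of the path in which the bonds change, and C6-C7 is half changed at 53% of that stretch. The path runs in one stage.

A further point of the path remains to be looked at, close to where the stretch closes. The bonds to read there are the same four: C7-C4 and H5-N9, which form, and C6-C7 and O5-H5, which break. At 97% of the stretch of the path in which the bonds change the electronic energy at B3LYP-D3(BJ)/def2-SVP in the gas phase is 24.2 kcal/mol above the complex of the two partners, with C7-C4 at 1.59 Å (bond order 0.94), H5-N9 at 1.02 Å (0.87), C6-C7 at 2.35 Å (0.10), O5-H5 at 1.81 Å (0.05). The point at 97% of that stretch is not the path's end: its energy stands 16.3 kcal/mol above the minimum at the product end of the path. The calculation gives a reaction energy of 7.9 kcal/mol in electronic energy between the minima at the two ends of the path at B3LYP-D3(BJ)/def2-SVP in the gas phase.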